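At the reactant end of the path, before any bond has started to change, the molecule is the open-chain cation `C=C(CC)C(=[OH+])/C=C/F`. With its atoms labelled, the step as drawn is `CC[C:8](C(=[OH+])/[CH:3]=[CH:7]/F)=[CH2:1]>>CC[C+:8]1C(O)=[CH:3][C@H:7](F)[CH2:1]1`. As drawn, from left to right, this step is a Nazarov cyclisation.

The cation is a ketone protonated at its oxygen, and the formal positive charge is drawn on that oxygen. Two alkenyl arms leave the carbonyl carbon. One arm runs through C8, which carries an ethyl group and is double-bonded to the methylene carbon C1. The other arm runs through C3, which carries one hydrogen and is double-bonded to C7; C7 carries one hydrogen and one fluorine atom. The ends of this chain are C1 and C7. In the reactant these two atoms are unbonded, and three atoms stand between them along the chain: C8, the carbonyl carbon and C3.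

The product is `CC[C+:8]1C(O)=[CH:3][C@H:7](F)[CH2:1]1`. Between the two structures, C1-C7 forms, and this closes the chain into a ring of five carbon atoms: C1, C8, the former carbonyl carbon, C3 and C7. C1-C8 drops to a single bond. C3-C7 drops to a single bond as well. The carbon-oxygen double bond of the reactant is drawn as a single bond in the product, where the oxygen belongs to a hydroxy group, and a double bond now joins the carbon bearing that hydroxy group to C3. The formal positive charge is drawn on C8 in the product. C8 has three carbon neighbours there: the first carbon of the ethyl group, C1 and the hydroxy-bearing carbon. C1 has become a ring methylene between C7 and C8. C7 has four single bonds, to C1, C3, fluorine and hydrogen, and is drawn as a stereocentre.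

At the atoms of the forming bond, then, the groups are these: C7 bears the fluorine atom, and C1 bears two hydrogens and stands next to C8, the carbon with the ethyl group.

A bond's progress is the share made of its change in Wiberg bond order from end to end of the path; the energies, electronic, in the gas phase, at B3LYP-D3(BJ)/def2-SVP, count from the minimum at the reactant end of the path. The step has a barrier of 14.3 kcal/mol and a reaction energy of -4.0 kcal/mol. At the saddle point C1-C7 measures 2.12 Å (bond order 0.41). 40%: so far the forming bond has come at the saddle point; over 134 steps of the class, computed alike, the median is 40%, and the middle eight tenths run from 33% to 50%: this step lies inside that span. Of these steps the half with a reaction energy of -5.8 kcal/mol or under has its saddle points at a median of 36%, the other half at 46%: in this class the bonds have come less far at the saddle points of the steps with the lower reaction energies; this step is of the half with the higher reaction energies. Three classes, computed alike and ordered by their median reaction energies, each with that median and, behind it, the median of how far the bonds have come at its saddle points: 180 steps of the kind a hydride shift from boron to carbon in the Lewis adduct of a borane and a carbonyl compound: -37.6 kcal/mol, 11%; 53 steps of the kind a 1,3-dipolar cycloaddition of a diazo compound to an imine: -14.6 kcal/mol, 37%; this step's own class, 134 steps: -5.8 kcal/mol, 40%. Eight of ten or more of the steps of this step's class keep within 10 points of its median; allow for as much on a next step of the class; less far the lower that next step's reaction energy.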